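`[H]/N=[C:4](/C)[N:7](C)[CH2:5]CO`

The bonds at issue are C4-H5, C5-H5, N7-C4 and C5-N7, and the reaction as drawn holds all four: `[H]/N=[C:4](/C)[N:7](C)[CH2:5]CO>>C/[N:7]=[CH:5]/CO.[H]/N=[CH:4]\C`. A carbon-hydrogen bond forms, a carbon-hydrogen bond breaks, a carbon-nitrogen bond breaks and a carbon-nitrogen single bond becomes a double bond: this step and the other members of its class, steps that start from one molecule, taken from two public data sets and computed anew, share this pattern of bonds. The sorting looks at the changing bonds and at which of them share an atom, at nothing beyond in the molecule; the members hold up to 10 non-hydrogen atoms.

What is the starting molecule? It is an amidine: C4 carries a methyl group, a double bond to a nitrogen that bears one hydrogen, and a single bond to N7. What does N7 hold? Besides C4, it holds a methyl group and C5. And C5? It carries two hydrogens, one of them H5, and a hydroxymethyl group.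

Now take the step bond by bond, as you do with a pencil. H5 has to pass from C5 to C4: C5-H5 breaks and C4-H5 forms. N7-C4 breaks, and C5-N7 rises to a double bond. What do you get? One molecule comes in and two come out: an imine with a methyl group on N7 and the hydroxymethyl group on C5, which now bears one hydrogen; and a second imine, in which C4 bears the former H5, its methyl group and the double bond to nitrogen. At the saddle point, C4, N7, C5 and H5 form a ring of four atoms.

Electronic energies in the gas phase, barriers from the minimum at the reactant end of the path; both levels on geometries from B3LYP-D3(BJ)/def2-SVP. This step's barrier is 95.5 kcal/mol at B3LYP-D3(BJ)/def2-SVP and 99.6 kcal/mol at ωB97M-V/def2-TZVP: it moves by +4.1 kcal/mol. For that change the class's median is +1.2 kcal/mol over 86 steps computed alike; eight of ten lie between -0.8 kcal/mol and +3.6 kcal/mol; this step lies over the upper end of that span. The class moves by +1.2 kcal/mol in the median, by less than its allowance; on a single step the median may help or not; the barrier at ωB97M-V/def2-TZVP of a next step computed alike is estimated by its barrier at B3LYP-D3(BJ)/def2-SVP with the class's median added, give or take 2.4 kcal/mol: of the steps counted, eight of ten or more bear that out. On this step itself the barrier at B3LYP-D3(BJ)/def2-SVP lies 4.1 kcal/mol from the one at ωB97M-V/def2-TZVP; the median added brings it to 96.7 kcal/mol, 2.9 kcal/mol away: outside the allowance. This step belongs to the 86 steps counted.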